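`C[Si](C)(C)/[CH:6]=[CH:3]/[CH2:7][B:4](Cl)Cl>>C[Si](C)(C)[C@H:6]([CH:3]=[CH2:7])[B:4](Cl)Cl`

`Cl[B:4](Cl)[CH2:7]/[CH:3]=[CH:6]/c1ccccn1>>Cl[B:4](Cl)[C@@H:6](c1ccccn1)[CH:3]=[CH2:7]`

The two reactions shown share their class: either one, taken from left to right as drawn, is a 1,3-borotropic shift of an allylboron compound.

The trimethylsilyl member and the 2-pyridyl member differ in the group on C6: in the trimethylsilyl member, C6 is bonded to a silicon atom bearing three methyl groups; in the 2-pyridyl member, it is bonded to a six-membered ring with one nitrogen, attached through the ring carbon next to that nitrogen. On the left-hand side of each reaction stands an allylboron compound: B4, with its two chlorines, is bonded to the methylene carbon C7, C7 is bonded to C3, and C3 is double-bonded to C6. On the right-hand side stands the isomer with boron at the other end of the three-carbon chain: B4 is bonded to C6, and C3 and C7 form a terminal vinyl group. The right-hand side has the bond B4-C6, which the left-hand side lacks, and B4-C7 is gone. C7-C3 rises to a double bond, and C3-C6 drops to a single bond. The varied group sits on C6 on both sides, directly on an atom whose bonds change: on the left-hand side, on an alkene carbon with no bond to boron; on the right-hand side, on a saturated stereocentre that also bears B4, C3 and one hydrogen.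

What is compared throughout is the reaction energy at B3LYP-D3(BJ)/def2-SVP in the gas phase; the structures of reactants and products were optimised once, at B3LYP-D3(BJ)/def2-SVP, and their harmonic frequencies come from that level too; lower means more negative or less positive, and a lower member is named only where the two differ by more than 1.0 kcal/mol; either member's reaction energy is a difference between the reactant and the product, each at its lowest located minimum: right-hand side less left-hand side; each free energy is that of ideal gases at 1 atm and 298.15 K. The trimethylsilyl member has a reaction energy of -5.6 kcal/mol in electronic energy, the 2-pyridyl member one of 6.3 kcal/mol: a difference of 11.9 kcal/mol, and the trimethylsilyl member lies lower. The reaction energies in free energy are -3.7 kcal/mol (the trimethylsilyl member) and 6.2 kcal/mol (the 2-pyridyl member); the trimethylsilyl member's reaction energy is the lower of the two, by 9.9 kcal/mol. Run the 2-pyridyl member's reaction forwards and the trimethylsilyl member's backwards, on paper: the energy of that exchange is the 2-pyridyl member's reaction energy less the trimethylsilyl member's. On going from electronic energy to free energy the reaction energy of the trimethylsilyl member shifts by +1.9 kcal/mol, the one of the 2-pyridyl member by -0.1 kcal/mol; that takes the difference from +11.9 kcal/mol to +9.9 kcal/mol: a change of 2.0 kcal/mol. Within the class (88 counted pairs from 89 reactions), a reaction energy shifts by 0.7 kcal/mol in the median, a difference by 1.5 kcal/mol (sizes only); eight in ten differences change by 2.0 kcal/mol at most; a lower member can be named in electronic energy in 69 pairs: in free energy the same member is lower in 63, the other in none, and the call is too close in 6; this pair is part of that count. If the pair is a new one of this class, estimate the difference in free energy by the one in electronic energy; eight times out of ten the two lie within 2.0 kcal/mol; the ranking is kept in 63 of 69 ranked pairs; here the difference is no steadier than a single reaction energy, whose median shift is 0.7 kcal/mol against 1.5 kcal/mol; agreement between the two settings is counted; the accuracy of the harmonic treatment is a separate matter. For this pair the rule is off by 2.0 kcal/mol, a miss within the 2.0 kcal/mol that covers eight pairs in ten; the trimethylsilyl member stays the lower member, in electronic energy and in free energy.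

How often such an estimate holds was counted on some computed cases of the class; for further cases it may hold less often.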